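Structures first, for `CC(C)(C)[C:11]1=[C:10](C)[CH2:5][CH:4]=[CH:6][CH2:9]1>>CC(C)(C)[c:11]1[c:10](C)[cH:5][cH:4][cH:6][cH:9]1.[H][H]`: the tert-butyl group sits on C11 and the methyl group sits on C10. Neither of those two carbons carries a hydrogen that leaves. C11 is bonded to C9 and C10 is bonded to C5, so each substituted carbon stands next to one of the carbons that lose hydrogen. C5 holds H5 and C9 holds H9, and C4 and C6 complete the ring between them. C11-C10 and C4-C6 are the two double bonds as drawn. The bonds C5-H5 and H9-C9 break and H9-H5 forms, which leaves the arene `Cc1ccccc1C(C)(C)C` and `[H][H]`.

As drawn, from left to right, this step is a loss of dihydrogen from a cyclohexa-1,4-diene to an arene.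

Now what one would guess from that alone. The forecaster reasoned that the alkyl groups stand off the reacting carbons and would do little to the saddle point. It reasoned that the two carbon-hydrogen bonds must stretch considerably before the new ring and the hydrogen molecule pay back the cost. It expected the arene and the hydrogen molecule to outweigh the two lost carbon-hydrogen bonds, which would leave the reaction downhill.

Time for the calculation. Energies are given in electronic energy at ωB97M-V/def2-TZVP//B3LYP-D3(BJ)/def2-SVP in the gas phase, unless something else is named, and a barrier is counted from the reactant at its lowest located minimum. The step has a barrier in electronic energy above the reactant at its lowest located minimum at ωB97M-V/def2-TZVP//B3LYP-D3(BJ)/def2-SVP in the gas phase that comes to 46.7 kcal/mol. The blind forecast of 46.0 kcal/mol for the barrier in electronic energy above the reactant at its lowest located minimum at ωB97M-V/def2-TZVP//B3LYP-D3(BJ)/def2-SVP in the gas phase came out 0.7 kcal/mol too low, which counts as a hit.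

From here I walk through the kinds of energy for this one saddle point, starting from that bare electronic number. With zero-point energy included, the step shows a barrier in electronic energy with zero-point energy above the reactant at its lowest located minimum at ωB97M-V/def2-TZVP//B3LYP-D3(BJ)/def2-SVP in the gas phase that comes to 42.0 kcal/mol. Note to self: the enthalpy of activation is the enthalpy of the saddle point minus that of the reactant, with zero-point energy and thermal motion both included. In enthalpy the step has a barrier in enthalpy above the reactant at its lowest located minimum at ωB97M-V/def2-TZVP//B3LYP-D3(BJ)/def2-SVP in the gas phase that comes to 41.5 kcal/mol. Harmonic free energy brings a barrier in free energy (harmonic, 1 atm) above the reactant at its lowest located minimum at ωB97M-V/def2-TZVP//B3LYP-D3(BJ)/def2-SVP in the gas phase that comes to 42.6 kcal/mol. Taking the low modes after Grimme brings a barrier in free energy (low modes after Grimme, 1 atm) above the reactant at its lowest located minimum at ωB97M-V/def2-TZVP//B3LYP-D3(BJ)/def2-SVP in the gas phase that comes to 42.5 kcal/mol. The standard state is the last variable on this road, and there the step carries a barrier in free energy (harmonic, 1 M) above the reactant at its lowest located minimum at ωB97M-V/def2-TZVP//B3LYP-D3(BJ)/def2-SVP in the gas phase that comes to 42.6 kcal/mol and a barrier in free energy (low modes after Grimme, 1 M) above the reactant at its lowest located minimum at ωB97M-V/def2-TZVP//B3LYP-D3(BJ)/def2-SVP in the gas phase that comes to 42.5 kcal/mol.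

Then the question of where the count starts. The end of the path is a starting point of its own. That zero carries a barrier in electronic energy above the minimum at the reactant end of the path at ωB97M-V/def2-TZVP//B3LYP-D3(BJ)/def2-SVP in the gas phase that comes to 46.7 kcal/mol.

Where does the step lead? The path closes on a reaction energy in electronic energy between the minima at the two ends of the path at ωB97M-V/def2-TZVP//B3LYP-D3(BJ)/def2-SVP in the gas phase that comes to -1.7 kcal/mol. The same two minima carry a reaction energy in electronic energy between the minima at the two ends of the path at B3LYP-D3(BJ)/def2-SVP in the gas phase that comes to -4.1 kcal/mol. The two sides have a reaction energy in electronic energy between the separate, relaxed molecules of the two sides at ωB97M-V/def2-TZVP//B3LYP-D3(BJ)/def2-SVP in the gas phase that comes to -0.2 kcal/mol. The blind forecast of -11.0 kcal/mol for the reaction energy in electronic energy between the separate, relaxed molecules of the two sides at ωB97M-V/def2-TZVP//B3LYP-D3(BJ)/def2-SVP in the gas phase came out 10.8 kcal/mol too low.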